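You begin with the drawing, and with the groups that sit on the reacting atoms: `O=C(C1CC1)[CH:7]=[CH2:8].C1CC1[C:9](=[O:10])[O:2][OH:1]>>O=C(C1CC1)[C@@H:7]1[CH2:8][O:1]1.C1CC1[C:9]([OH:10])=[O:2]`. The step drawn here, read from left to right, is an epoxidation of an alkene by a peracid (the Prilezhaev reaction). What do you see at the alkene? In `[CH2:8]=[CH:7]C(=O)C1CC1`, C7 carries one hydrogen and the ketone carbonyl group, whose carbon also bears a cyclopropyl ring, and C8 is a methylene end. And at the peroxide link? In the peracid `[O:10]=[C:9]([O:2][OH:1])C1CC1`, O1 carries H1 and is bonded to O2, and O2 is bonded to C9, which holds the doubly bonded O10 and a cyclopropyl ring of its own. Now turn to the product side. There you find `O=C(C1CC1)[C@@H:7]1[CH2:8][O:1]1`, an epoxide, whose three-membered ring is made of C7, C8 and O1, with the ketone group on C7. Beside it stands the carboxylic acid `[O:2]=[C:9]([OH:10])C1CC1`, with O2 as the carbonyl oxygen on C9 and O10 as the hydroxyl oxygen carrying H1. Which bonds are new? C8-O1, C7-O1 and H1-O10 form. Which are gone? O1-O2 and O1-H1 break: O1 passes to the alkene carbons, and H1 passes to O10. What happens to the remaining bonds? C8-C7 drops to a single bond, O2-C9 rises to a double bond, and C9-O10 drops to a single bond.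

Reaction energies are differences between the separate, relaxed molecules of the two sides; one set of geometries, optimised at B3LYP-D3(BJ)/def2-SVP, serves both levels; all energies are electronic energies in the gas phase. For this step the calculation gives a reaction energy of -52.4 kcal/mol at M06-2X/def2-TZVP and of -48.5 kcal/mol at ωB97M-V/def2-TZVP; the shift is +3.9 kcal/mol. In this class, with 503 steps counted, shifts run from +2.5 kcal/mol to +3.8 kcal/mol in eight cases of ten, with a median of +3.1 kcal/mol; this step, one of those counted, lies over that span. For a further step in this class, the reaction energy at ωB97M-V/def2-TZVP is estimated as the one at M06-2X/def2-TZVP plus 3.1 kcal/mol; 0.7 kcal/mol is the margin, that span's farthest reach from its median; that margin is on the change of level alone. Applied to this step, the rule turns -52.4 kcal/mol into -49.3 kcal/mol (plus 3.1 kcal/mol); the calculation at ωB97M-V/def2-TZVP has -48.5 kcal/mol, a gap of 0.8 kcal/mol, outside the margin.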